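To find the bonds that have to be made and broken, start from the reaction as drawn: `COC(=O)[N-:4]/[N+:7](C)=[N:8]/C.C[C:1]#[C:9]C(F)F>>COC(=O)[N:4]1[N:7](C)[N:8](C)[C:9](C(F)F)=[C:1]1C`. Read the left side from the ester end. N4 carries the methyl ester group and a formal negative charge, N7 carries a methyl group and a formal positive charge, and N8, joined to N7 by a double bond, carries a methyl group of its own. In the second molecule C1 and C9 are joined by a triple bond, with a methyl group on C1 and a difluoromethyl group on C9.

Now the right side. What is new? N8-C9 is a new bond, and so is N4-C1. Those are the two bonds that form, and nothing breaks outright. N8-N7 drops to a single bond. C9-C1 links the same two atoms on both sides, drawn triple on the left and double on the right. The formal charges on N4 and N7 are gone.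

Who ends up next to whom? Walk round the new ring: N4, N7, N8, C9, C1 and back to N4. N4 and N8 are the two ends of the nitrogen chain, and each of them takes one carbon of the triple bond. The difluoromethyl group stays on C9, beside N8, and the methyl group stays on C1, beside N4. Count the ring atoms in the product: three nitrogens and two carbons, a five-membered ring.

As drawn, from left to right, this step is a 1,3-dipolar cycloaddition of an azimine to an alkyne.

What is open here? Where on the path does the transition state lie, and how high is it? And do N8-C9 and N4-C1 change together, or does one run ahead of the other?

You need two conventions for the walk. By bond order is meant the Wiberg bond order in the IAO basis. Unless something else is named, an energy here is an electronic energy at B3LYP-D3(BJ)/def2-SVP in the gas phase, and a barrier is counted from the complex of the two partners.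

Start from the reactant end and keep your eye on the two gaps between the molecules, from N8 to C9 and from N4 to C1. Each gap has a length and a bond order, and you read both at once.

At 26% of the stretch of the path in which the bonds change the electronic energy at B3LYP-D3(BJ)/def2-SVP in the gas phase is 15.1 kcal/mol above the complex of the two partners, with N8-C9 at 2.40 Å (bond order 0.14), N4-C1 at 2.40 Å (0.13).

Now move on to the top of the barrier. Where is it? The transition state lies at 48% of the stretch of the path in which the bonds change, and judged by how far the bond changes have come, the transition state is early. How high is it? The calculation gives a barrier in electronic energy above the complex of the two partners at B3LYP-D3(BJ)/def2-SVP in the gas phase that comes to 17.8 kcal/mol. Beside it stands a barrier in electronic energy above the complex of the two partners at ωB97M-V/def2-TZVP//B3LYP-D3(BJ)/def2-SVP in the gas phase that comes to 20.7 kcal/mol.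

What do the two gaps look like at the top? At 48% of the stretch of the path in which the bonds change the electronic energy at B3LYP-D3(BJ)/def2-SVP in the gas phase is 17.8 kcal/mol above the complex of the two partners, with N8-C9 at 2.15 Å (bond order 0.33), N4-C1 at 2.17 Å (0.31).

And the question of order? Along the path N8-C9 and N4-C1 change together, and the path runs in one stage. At what point is each of the two changes midway? N8-C9 is half changed at 62% of the stretch of the path in which the bonds change, and N4-C1 is half changed at 62% of that stretch.

Keep watching the same two atom pairs, and go on towards the far side of the stretch.

At 98% of the stretch of the path in which the bonds change the electronic energy at B3LYP-D3(BJ)/def2-SVP in the gas phase is 24.2 kcal/mol below the complex of the two partners, with N8-C9 at 1.52 Å (bond order 1.00), N4-C1 at 1.56 Å (0.95). At 98% of that stretch the path is not yet at its end: the energy there lies 21.0 kcal/mol above the minimum at the product end of the path. The step as a whole carries a -45.2 kcal/mol reaction energy in electronic energy between the minima at the two ends of the path at B3LYP-D3(BJ)/def2-SVP in the gas phase.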